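At the reactant end of the path stand two molecules, `[CH2:3]=[S+:6][O-:5]` and `C/[CH:2]=[CH:1]\c1cc(F)cc(F)c1`, and the step as drawn is `[CH2:3]=[S+:6][O-:5].C/[CH:2]=[CH:1]\c1cc(F)cc(F)c1>>C[C@@H:2]1[O:5][S:6][CH2:3][C@@H:1]1c1cc(F)cc(F)c1`. The step drawn here, read from left to right, is a 1,3-dipolar cycloaddition of a sulfine (a thiocarbonyl oxide) to an alkene.

In the sulfine, C3 is a methylene end joined by a double bond to S6. S6 bears a formal positive charge, and O5, joined to S6, bears a formal negative charge. In the alkene, C1 and C2 share a double bond. C1 bears a phenyl ring with two fluorine atoms, and C2 bears a methyl group. In the drawn product these atoms make one ring of five: C1 is joined to C2, C2 to O5, O5 to S6, S6 to C3, and C3 to C1. Two bonds form, C3-C1 and O5-C2. C3-S6 drops to a single bond, and C1-C2 drops to a single bond. S6 stays joined to both C3 and O5, and C1 stays joined to C2, so none of the drawn connections breaks. Each of C1 and C2 keeps its hydrogen and its group, and C3 keeps its two hydrogens. Two things are open: where the transition state lies on the path, and how high it stands.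

Unless something else is named, an energy here is an electronic energy at B3LYP-D3(BJ)/def2-SVP in the gas phase, and a barrier is counted from the complex of the two partners. Further, by bond order is meant the Wiberg bond order in the IAO basis. Along the path the bonds change in one stage. The atoms to watch along the path are C3 and C1, and O5 and C2. 25% into the stretch of the path in which the bonds change, the electronic energy at B3LYP-D3(BJ)/def2-SVP in the gas phase stands at 14.7 kcal/mol above the complex of the two partners; C3-C1 is 2.48 Å long (bond order 0.15), O5-C2 is 2.33 Å long (0.15).

In the calculation the transition state is exo, and its reacting atoms form a ring of five atoms. Where on the path does it lie? The transition state comes at 45% of the stretch of the path in which the bonds change. Judged by how far the bond changes have come, the transition state is early.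

How high does the transition state stand? The calculation gives a barrier in electronic energy above the complex of the two partners at B3LYP-D3(BJ)/def2-SVP in the gas phase that comes to 18.7 kcal/mol. Beside it stands a barrier in electronic energy above the complex of the two partners at ωB97M-V/def2-TZVP//B3LYP-D3(BJ)/def2-SVP in the gas phase that comes to 25.8 kcal/mol.

How long are C3-C1 and O5-C2 late in the stretch in which the bonds change? 99% into the stretch of the path in which the bonds change, the electronic energy at B3LYP-D3(BJ)/def2-SVP in the gas phase stands at 23.8 kcal/mol below the complex of the two partners; C3-C1 is 1.61 Å long (bond order 0.96), O5-C2 is 1.56 Å long (0.89).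

The point at 99% of that stretch is not the path's end: its energy stands 12.9 kcal/mol above the minimum at the product end of the path. The step comes out with a -36.7 kcal/mol reaction energy in electronic energy between the minima at the two ends of the path at B3LYP-D3(BJ)/def2-SVP in the gas phase. A basis as small as def2-SVP describes oxidised sulfur poorly. On the same geometries the more reliable ωB97M-V/def2-TZVP gives this step a reaction energy of -32.3 kcal/mol.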